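In the drawing `C[Si:4](C)(C)[N:8]1C[C@@H](C(F)(F)F)[C:9]1=[O:5]>>C[Si:4](C)(C)[O:5][C:9]1=[N:8]C[C@H]1C(F)(F)F`, a trimethylsilyl group sits on N8 through Si4, the carbonyl oxygen O5 sits on C9, and the ring carbon next to C9 bears a trifluoromethyl group and one hydrogen. The step drawn here, read from left to right, is a 1,3-shift of a silyl group from nitrogen to oxygen. The molecule on the left is a neutral four-membered cyclic amide, and the molecule on the right is a neutral isomer of it with a four-membered ring that contains a carbon-nitrogen double bond. On the left, N8 has three partners: C9, Si4 and the methylene carbon of the ring. O5 is terminal there, with C9 as its sole partner. On the right, N8 has two partners, C9 and that same methylene carbon, and O5 has two, C9 and Si4, which places the trimethylsilyl group on an oxygen outside the ring. The new bond is Si4-O5. Si4-N8 is lost: Si4 passes from N8 to O5. N8-C9 rises to a double bond, and C9-O5 drops to a single bond. One set of geometries, optimised at B3LYP-D3(BJ)/def2-SVP, serves both levels; all energies are electronic energies in the gas phase; by reaction energy is meant the difference between the reactant and the product, each at its lowest located minimum. The reaction energy of this step is 11.8 kcal/mol at B3LYP-D3(BJ)/def2-SVP, 9.8 kcal/mol at B3LYP-D3(BJ)/def2-TZVP: the reaction energy shifts by -2.0 kcal/mol. Over 198 counted steps of this class, the median shift is -1.7 kcal/mol and eight of ten fall between -2.3 kcal/mol and -1.5 kcal/mol; this step is among those counted and lies inside that span. With a further step of this class in hand, the reaction energy at B3LYP-D3(BJ)/def2-TZVP is estimated as the one at B3LYP-D3(BJ)/def2-SVP less 1.7 kcal/mol, allowing 0.6 kcal/mol, as far as that span reaches from the median; the margin is on the shift between the two levels alone, not on how accurate either level is. This step by the rule: 11.8 kcal/mol less 1.7 kcal/mol comes to 10.1 kcal/mol, where B3LYP-D3(BJ)/def2-TZVP gives 9.8 kcal/mol, a gap of 0.3 kcal/mol, inside the margin.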